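`[CH2:2]=[N+:7]=[N-:3].O=S(=O)(c1ccc(Cl)cc1)[C:4]#[N:5]`

Let's begin with what stays the same in both reactions. One partner is always `[CH2:2]=[N+:7]=[N-:3]`, a chain of three atoms, C2, N7 and N3. The other always carries a carbon-nitrogen triple bond, C4 and N5, with C4 bonded to a sulfur that bears two oxygens. Here is the reaction as drawn for one of the pair: `[CH2:2]=[N+:7]=[N-:3].O=S(=O)(c1ccc(Cl)cc1)[C:4]#[N:5]>>O=S(=O)(c1ccc(Cl)cc1)[C:4]1=[N:5][N:3]=[N:7][CH2:2]1`. What can you read off it? Two bonds form, C2-C4 and N3-N5, and they close a ring of five atoms. C2-N7 drops to a single bond, and C4-N5 goes from triple to double.

Now the one thing that differs. The remaining group on sulfur is a 4-chlorophenyl in one reaction, in `[N:5]#[C:4]S(=O)(=O)c1ccc(Cl)cc1`, and a methyl in the other, in `CS(=O)(=O)[C:4]#[N:5]`. Where does that group sit? It stands on the sulfur, one atom removed from C4, and on neither atom that gains a bond. What should you ask, then? Does the barrier change, and in which direction? Do the two new bonds respond at the transition state, and which of them? Does the end of the step shift?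

Take the barrier. What follows is electronic energy at ωB97M-V/def2-TZVP on geometries from B3LYP-D3(BJ)/def2-SVP in the gas phase wherever nothing else is named, with each barrier counted from the separated molecules. Going from the methyl member to the 4-chlorophenyl member raises the barrier in electronic energy above the separated molecules at ωB97M-V/def2-TZVP//B3LYP-D3(BJ)/def2-SVP in the gas phase by 1.3 kcal/mol, from 4.9 kcal/mol to 6.2 kcal/mol.

Now look at each transition state. Before we go through the bonds, you need one convention. By bond order is meant the Wiberg bond order in the IAO basis, at B3LYP-D3(BJ)/def2-SVP. The sulfur carrying the changed group is bonded to C4. The bond to ask about is C2-C4, and then N3-N5. The methyl member shows lengths of 1.98 Å for C2-C4 and 2.62 Å for N3-N5 at the transition state of the methyl member. The 4-chlorophenyl member has lengths of 1.98 Å for C2-C4 and 2.59 Å for N3-N5 at the transition state of the 4-chlorophenyl member. Set the two members side by side, and the two members are about the same in the C2-C4 distance, the mean share of their change in bond order that the two forming bonds have made and the synchronicity, all at the transition state.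

Within each member, which of the new bonds has come further? At the transition state of the methyl member, N3-N5 is less advanced than C2-C4, and at the transition state of the 4-chlorophenyl member, N3-N5 is less advanced than C2-C4. And where on the path does each saddle point stand? The transition state is early in both members.

Follow the step to its end, at the ring. The reaction energy in electronic energy between the separate, relaxed molecules of the two sides at ωB97M-V/def2-TZVP//B3LYP-D3(BJ)/def2-SVP in the gas phase for the methyl member, -25.5 kcal/mol, and that for the 4-chlorophenyl member, -24.5 kcal/mol, are about the same.

Finally, look again at the barriers: the barrier in electronic energy above the separated molecules at B3LYP-D3(BJ)/def2-SVP in the gas phase for the 4-chlorophenyl member, 0.6 kcal/mol, is higher than that for the methyl member, -0.9 kcal/mol.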